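How high is the barrier for this step, and how much does that number depend on the level of theory?

Start with the bonds, read off the step as drawn, `COC(=O)[C:8](S(C)(=O)=O)=[N+:3]=[N-:6].C1[CH:7]=[CH:1]1>>COC(=O)[C@@:8]1(S(C)(=O)=O)[N:3]=[N:6][C@@H:1]2C[C@H:7]12`: C8-C7 and N6-C1 are the two bonds that form. C8-N3 drops to a single bond, and C7-C1 drops to a single bond as well. Nothing on the drawing breaks outright. C8 carries the ester group and the methylsulfonyl group, and C7 and C1 are the two doubly bonded carbons of the three-membered ring. In the product, C8, N3, N6, C1 and C7 make a ring of five atoms, which shares C7 and C1 with the three-membered ring.

As drawn, from left to right, this step is a 1,3-dipolar cycloaddition of a diazo compound to an alkene.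

The drawing leaves the energies open. How high does the saddle point stand, and what separates the two sides of the step? And what becomes of those numbers at other levels?

The saddle point and the minima on both sides were optimised at B3LYP-D3(BJ)/def2-SVP in the gas phase. At the saddle point the reacting atoms form a ring of five atoms, with the carbonyl group on C8 s-trans. Every other level is a single point on those geometries.

Unless something else is named, an energy here is an electronic energy at B3LYP-D3(BJ)/def2-SVP in the gas phase and a barrier is counted from the separated molecules. For the climb, the calculation gives a 6.4 kcal/mol barrier above the separated molecules, in electronic energy at B3LYP-D3(BJ)/def2-SVP in the gas phase. For the whole step, it has a reaction energy of -57.3 kcal/mol between the separate, relaxed molecules of the two sides, in electronic energy at B3LYP-D3(BJ)/def2-SVP in the gas phase.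

Next comes a single point with another basis set. That level yields a 6.3 kcal/mol barrier above the separated molecules, in electronic energy at B3LYP-D3(BJ)/6-31G(d)//B3LYP-D3(BJ)/def2-SVP in the gas phase. Beside it stands a reaction energy of -58.7 kcal/mol between the separate, relaxed molecules of the two sides, in electronic energy at B3LYP-D3(BJ)/6-31G(d)//B3LYP-D3(BJ)/def2-SVP in the gas phase. How far does the barrier sit from the one at the geometry's own level? In electronic energy in the gas phase, the change from B3LYP-D3(BJ)/def2-SVP to B3LYP-D3(BJ)/6-31G(d)//B3LYP-D3(BJ)/def2-SVP moves the barrier, counted from the separated molecules, by 0.1 kcal/mol: the two values count as about the same.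

The last level brings another functional and another basis set at once, still as a single point. Here the calculation arrives at an 11.9 kcal/mol barrier above the separated molecules, in electronic energy at ωB97X-D/6-311+G(d,p)//B3LYP-D3(BJ)/def2-SVP in the gas phase. The two sides of the step are then separated by a reaction energy of -59.7 kcal/mol between the separate, relaxed molecules of the two sides, in electronic energy at ωB97X-D/6-311+G(d,p)//B3LYP-D3(BJ)/def2-SVP in the gas phase. And the shift against the geometry's own level? In electronic energy in the gas phase, the change from B3LYP-D3(BJ)/def2-SVP to ωB97X-D/6-311+G(d,p)//B3LYP-D3(BJ)/def2-SVP raises the barrier, counted from the separated molecules, by 5.5 kcal/mol.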